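The step as drawn is `c1(O)cc(C(C)(C)C)cc(c1OCCOCCOc1c([c:1]c(C(C)(C)C)cc1C(C)(C)C)OC[CH:8]=[CH2:4])C(C)(C)C>>O(CCOCCOc1c(C(C)(C)C)cc(C(C)(C)C)[c:1]2[C@@H:8]([CH2:4])COc21)c1c(C(C)(C)C)cc(C(C)(C)C)cc1O`. What sits around the reacting atoms? C1 is a ring carbon with no substituent, and it bears the unpaired electron. One ring neighbour of C1 carries a tert-butyl group, and the other carries the oxygen of the allyloxy group. That oxygen is joined to a methylene group, and the methylene to C8, the inner alkene carbon. C8 is doubly bonded to the terminal carbon C4. Farther off, an ether chain links this ring to a second aromatic ring that has a hydroxyl group.

The change drawn is an attack of an aryl radical on an allyl group that closes a five-membered ring.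

Which bonds change? C8-C1 forms, and C4-C8 turns into a single bond. Nothing breaks as drawn. The new ring holds C1, its oxygen-bearing neighbour, the oxygen, the methylene carbon and C8. The unpaired electron is drawn on C1 in the reactant and on C4 in the product.

How far apart are the two joining carbons at the transition state? The computed geometry has C8-C1 at 2.29 Å in the transition structure, beside C8-C1 at 1.54 Å at the end of the path.

And what of the alkene bond? Set side by side, the three pictures have a C4-C8 separation of 1.32 Å at the path's start, C4-C8 at 1.35 Å at the saddle point and C4-C8 at 1.48 Å at the path's end.

How high is the barrier to this closure, and where does the step finish? For the energies, the scale is gas-phase electronic energy, from the starting minimum. A neural network potential named OrbMol v2 supplied the energies and coordinates. The computation finds a barrier of 3.1 kcal/mol for the closure. The step comes with a -29.5 kcal/mol reaction energy, from the first minimum to the last. The barrier is that of one initial conformer. The potential was trained to match ωB97M-V/def2-TZVPD.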